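`C=C[N:9]=[N+:2]=[N-:5].CC(=O)N(C)C[C:1]#[CH:8]>>C=C[n:9]1[n:2][n:5][cH:8][c:1]1CN(C)C(C)=O`

`C=C[N:9]=[N+:2]=[N-:5].FC(F)(F)C[C:1]#[CH:8]>>C=C[n:9]1[n:2][n:5][cH:8][c:1]1CC(F)(F)F`

As drawn, from left to right, either reaction is a 1,3-dipolar cycloaddition of an azide to an alkyne.

The single change between the two drawings is the group on the methylene carbon of the alkyne: the acetyl(methyl)amino member has a nitrogen there that bears a methyl group and an acetyl group, and the trifluoromethyl member has a trifluoromethyl group there. The azide is the same molecule in both reactions, with a vinyl group on N9 and the chain N9, N2, N5, drawn with a positive charge on N2 and a negative charge on N5. Each alkyne is terminal: C8 carries the hydrogen, C1 carries the methylene carbon, and C1 and C8 share the triple bond. In both reactions two bonds form, N9-C1 and N5-C8. Nothing is drawn as breaking, and N9, N2, N5, C8 and C1 all stay joined in the product. The changed group stands on none of those reacting atoms, but on a neighbour of one: the methylene carbon lies between it and C1. Each product is a triazole, a five-membered ring of three nitrogens and two carbons. It has the vinyl group on one ring nitrogen, a hydrogen on one ring carbon, and the methylene carbon with its group on the other.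

Either member's barrier starts from the separated molecules; the barriers are told in electronic energy, in the gas phase; no lower barrier is named where the two lie within 1.0 kcal/mol; the geometries come from B3LYP-D3(BJ)/def2-SVP for both levels.

At B3LYP/def2-SVP, the acetyl(methyl)amino member has a barrier of 17.3 kcal/mol and the trifluoromethyl member one of 19.1 kcal/mol; the gap is 1.8 kcal/mol, and the lower barrier is the acetyl(methyl)amino member's.

The acetyl(methyl)amino member comes to a barrier of 10.1 kcal/mol at B3LYP-D3(BJ)/def2-SVP, the trifluoromethyl member to one of 13.9 kcal/mol: the acetyl(methyl)amino member has the lower one, by 3.8 kcal/mol.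

From B3LYP/def2-SVP to B3LYP-D3(BJ)/def2-SVP the acetyl(methyl)amino member's barrier moves by -7.2 kcal/mol and the trifluoromethyl member's by -5.2 kcal/mol; the trifluoromethyl member's barrier less the acetyl(methyl)amino member's makes a gap of +1.8 kcal/mol before the change and of +3.8 kcal/mol after, a move of 2.0 kcal/mol.

Taking the counted pairs of the class together, 420 pairs of 327 reactions, 6.4 kcal/mol is the median size of a barrier's move and 0.6 kcal/mol that of a gap's; eight of ten gaps move by 1.4 kcal/mol or less; counted over the 213 pairs whose gap is called at B3LYP/def2-SVP: the same order at B3LYP-D3(BJ)/def2-SVP in 163, the other order in 7, too close to call in 43; the count holds this pair too.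

With a further pair of the class in view, the estimate of the gap at B3LYP-D3(BJ)/def2-SVP is the gap at B3LYP/def2-SVP, to within 1.4 kcal/mol in eight cases of ten; the barriers themselves move at least twice as far: 6.4 kcal/mol in the median against 0.6 kcal/mol; these numbers are on the change of level alone, not on how true either level is.

Worked on this pair: a move of 2.0 kcal/mol, beyond the 1.4 kcal/mol that eight of ten keep; the pair's order holds: the acetyl(methyl)amino member has the lower barrier at B3LYP/def2-SVP and at B3LYP-D3(BJ)/def2-SVP.

How often such an estimate holds was counted on some computed cases of the class; for further cases it may hold less often.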